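`C[C@@H]1C(=O)[NH:4][CH:8]=[CH:1]1>>C[C@@H]1C(=O)[NH+:4]=[C-:8][CH2:1]1` is the first reaction. `N[c:7]1n[n:2][c:9](N)[o:5]1>>N[C:7]1=N[N:2]1[C:9](N)=[O:5]` is the second reaction. If I carry both barriers from electronic energy through to free energy, does the same one stay on top, and does the distance between them stay what it was?

I start with the structures. I take the first reaction and read its reactant, `C[C@@H]1C(=O)[NH:4][CH:8]=[CH:1]1`. It is a cyclic amide. The ring has five members. I walk round it. I meet a carbon with a methyl group and a defined configuration. Next to it sits the carbonyl carbon. Then comes N4, which carries a hydrogen. Then C8, which carries H8. Then C1, which carries a hydrogen of its own and closes the ring back to the methyl-bearing carbon. C1 and C8 are joined by a double bond. N4 is bonded to the carbonyl carbon on one side and to C8 on the other.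

Now the product, `C[C@@H]1C(=O)[NH+:4]=[C-:8][CH2:1]1`. H8 has left C8 and sits on C1. I commit to that: C8-H8 breaks, C1-H8 forms. One bond breaks, one bond forms, and the hydrogen moves to the neighbouring carbon. C1 is now a methylene carbon. C1-C8 drops to a single bond. C8-N4 rises to a double bond. C8 has no hydrogen left and is drawn with a negative formal charge. N4 keeps its hydrogen and is drawn with a positive formal charge. The five-membered ring, the methyl group and the carbonyl group are all still there. At the saddle point C1, C8 and H8 form a ring of three atoms, and N4 stands outside that ring.

Now the second reaction. Its reactant is `N[c:7]1n[n:2][c:9](N)[o:5]1`. The ring again has five members. It holds one oxygen, two nitrogens and two carbons. O5 lies between C7 and C9. Each of these two carbons bears an amino group outside the ring. C9 is bonded to N2, N2 to the unlabelled ring nitrogen, and that nitrogen to C7. The two sides of the ring are drawn alike.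

Its product is `N[C:7]1=N[N:2]1[C:9](N)=[O:5]`. C7-O5 breaks. N2-C7 forms. The oxygen-containing ring is gone. In its place C7, the unlabelled nitrogen and N2 make up a ring of their own. That ring has three members. C7 keeps its amino group and is double-bonded to the unlabelled nitrogen. C9 now hangs on N2 outside the ring. C9-O5 rises to a double bond. O5 ends as a carbonyl oxygen. C9-N2 drops to a single bond. C9 keeps its amino group, and N2 now carries a carbamoyl group. No formal charge is drawn anywhere. At the saddle point the reacting atoms N2, C7, O5 and C9 form a ring of four atoms.

Where are the two alike? Both start from a five-membered ring with heteroatoms in it. In each, one bond forms, one bond breaks, and two further bonds change their order. Where do they part? The first reaction keeps its ring and moves a hydrogen along its edge. The second reaction opens its ring at oxygen and closes a three-membered one. The first reaction ends with two formal charges drawn; the second reaction ends with none. The first reaction has a methyl group and a stereocentre; the second reaction has two amino groups. The carbonyl group of the first reaction is there from the start; that of the second reaction appears only in the product. I set one point down plainly. One or more of the bonds that form or break in the first reaction end at a hydrogen atom, in the second reaction none does; both start from one molecule and end as one.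

Now I need energies. All barriers here stand at ωB97M-V/def2-TZVP on geometries from B3LYP-D3(BJ)/def2-SVP in the gas phase; each barrier is counted from the minimum at the reactant end of the path. Temperature 298.15 K; zero-point and thermal terms from the frequencies at B3LYP-D3(BJ)/def2-SVP. The first reaction's barrier in kcal/mol: electronic energy 59.4; with zero-point energy 56.6; enthalpy 56.5; free energy (harmonic, 1 atm) 56.6; free energy (low modes after Grimme, 1 M) 56.6. From electronic energy to free energy, the second reaction's barrier in kcal/mol reads 59.9, 56.6 (zero-point energy added), 57.1 (enthalpy), 55.9 (free energy, harmonic, 1 atm), 55.9 (free energy, low modes after Grimme, 1 M).

I go step by step. On the zero-point term, zero-point energy shifts the second reaction's barrier by -3.3 kcal/mol and the first reaction's by -2.8 kcal/mol; 0.5 kcal/mol lies between the two steps, and the lower one is the second reaction's. What happens between enthalpy and free energy? In the calculation, going from enthalpy to free energy (harmonic, 1 atm) moves the first reaction's barrier by +0.1 kcal/mol and the second reaction's by -1.2 kcal/mol: the first reaction's step is the higher by 1.3 kcal/mol. How does each zero-point step sit among reactions of its own kind? -2.8 kcal/mol is the first reaction's zero-point step; the 2,900 computed reactions from one molecule with a hydrogen among the atoms whose bonds form or break have a median of -3.7 kcal/mol, with the first tenth at -5.5 kcal/mol and the last at -2.6 kcal/mol: it lies between the two tenths. -3.3 kcal/mol is the second reaction's zero-point step; the 4,051 computed reactions from one molecule with no hydrogen among the atoms whose bonds form or break have a median of -1.8 kcal/mol, with the first tenth at -3.3 kcal/mol and the last at -0.8 kcal/mol: it lies between the two tenths. One thing is left to check, the standard state. Moving the standard state from 1 atm to 1 M leaves both free-energy barriers as they are: in each reaction one species goes in and one saddle point comes out. Back to my opening question. At the end of the walk, the two barriers, within 1.0 kcal/mol of each other in electronic energy, lie 0.7 kcal/mol apart in free energy (low modes after Grimme, 1 M), the first reaction's the higher. And how do the two zero-point steps stand beside other pairs of this kind? Against the run of pairs of this kind, of which 81 in 100 show it, the reaction with a hydrogen among the atoms whose bonds form or break does not have the lower zero-point step.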